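Two bonds have to be made in the step `FC(F)(F)c1cccc(-[c:4]2[n:8][n:3][cH:11][n:1][n:6]2)c1.C[C:5]#[CH:7]>>C[C:5]1=[CH:7][C@:4]2(c3cccc(C(F)(F)F)c3)[N:8]=[N:3][C@H:11]1[N:1]=[N:6]2`: C4-C7 and C11-C5. As drawn, from left to right, this step is a Diels-Alder reaction of an azine with an alkyne. C4 and C11 stand opposite each other in the six-membered ring of the azine `FC(F)(F)c1cccc(-[c:4]2[n:8][n:3][cH:11][n:1][n:6]2)c1`; C4 carries the phenyl ring with its trifluoromethyl group, and C11 carries a hydrogen. The alkyne `[CH:7]#[C:5]C` brings C7, which carries a hydrogen, and C5, which carries a methyl group. As drawn, no atom pair is parted outright: what gives way are bonds of the ring and the triple bond. C4-N6, C4-N8, N1-C11 and N3-C11 drop to single bonds, N6-N1 and N8-N3 rise to double bonds, and C7-C5 goes from triple to double. In the drawn product, C4 and C11 are linked by three bridges: N8-N3, N6-N1 and C7-C5.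

How high is the barrier of this step? From which starting point is that height counted, and how far does the number move with the level of theory and with the medium?

Unless something else is named, an energy here is an electronic energy at ωB97M-V/def2-TZVP on geometries from B3LYP-D3(BJ)/def2-SVP in the gas phase and a barrier is counted from the separated molecules. The step faces a barrier of 17.2 kcal/mol at ωB97M-V/def2-TZVP//B3LYP-D3(BJ)/def2-SVP in the gas phase, in electronic energy, above the separated molecules. The two partners also form a complex on the way to the saddle point, and that minimum is a starting point of its own. The same saddle point then stands at a barrier of 22.8 kcal/mol at ωB97M-V/def2-TZVP//B3LYP-D3(BJ)/def2-SVP in the gas phase, in electronic energy, above the complex of the two partners. The distance between the two zeros can also be read with the method that produced the geometries. Counted from the complex of the two partners the barrier in electronic energy at B3LYP-D3(BJ)/def2-SVP in the gas phase is 7.5 kcal/mol higher than counted from the separated molecules. Keep basis-set superposition in mind: with a double-zeta basis, partners that sit close use each other's basis functions, so the complex and the saddle point both come out a few kcal/mol too low relative to the separated molecules.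

What becomes of the barrier if the geometries stay as they are and only the energy method is changed? With the saddle point and the minima on both sides kept as optimised at B3LYP-D3(BJ)/def2-SVP, the barrier in electronic energy above the separated molecules in the gas phase comes to 14.3 kcal/mol at B3LYP-D3(BJ)/def2-SVP, 12.5 kcal/mol at B3LYP-D3(BJ)/6-31G(d), 16.5 kcal/mol at B3LYP-D3(BJ)/def2-TZVP, 17.5 kcal/mol at M06-2X/def2-TZVP and 17.2 kcal/mol at ωB97M-V/def2-TZVP. Each of these values can also be read as a step away from the method of the geometries. Set against B3LYP-D3(BJ)/def2-SVP, B3LYP-D3(BJ)/6-31G(d)//B3LYP-D3(BJ)/def2-SVP lowers the barrier, counted from the separated molecules, by 1.8 kcal/mol; both barriers are in electronic energy in the gas phase. In the same comparison, set against B3LYP-D3(BJ)/def2-SVP, B3LYP-D3(BJ)/def2-TZVP//B3LYP-D3(BJ)/def2-SVP raises the barrier, counted from the separated molecules, by 2.2 kcal/mol; both barriers are in electronic energy in the gas phase. The third such step is this: set against B3LYP-D3(BJ)/def2-SVP, M06-2X/def2-TZVP//B3LYP-D3(BJ)/def2-SVP raises the barrier, counted from the separated molecules, by 3.2 kcal/mol; both barriers are in electronic energy in the gas phase.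

What does a continuum medium do to the barrier? Two models and two solvents give four answers. Going from the gas phase to a conductor-like polarizable continuum model of acetonitrile at B3LYP-D3(BJ)/def2-SVP, in electronic energy, moves the barrier, counted from the separated molecules, by 0.2 kcal/mol: the two values count as about the same. With the other solvent in that model, going from the gas phase to a conductor-like polarizable continuum model of toluene at B3LYP-D3(BJ)/def2-SVP, in electronic energy, moves the barrier, counted from the separated molecules, by 0.2 kcal/mol: the two values count as about the same. The second model gives a separate pair of answers. Going from the gas phase to the SMD (solvation model based on density) continuum model of acetonitrile at B3LYP-D3(BJ)/def2-SVP, in electronic energy, raises the barrier, counted from the separated molecules, by 2.5 kcal/mol. With the other solvent, going from the gas phase to the SMD (solvation model based on density) continuum model of toluene at B3LYP-D3(BJ)/def2-SVP, in electronic energy, raises the barrier, counted from the separated molecules, by 3.4 kcal/mol.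

Where does the step lead? It ends at the bridged product `CC1=C[C@]2(c3cccc(C(F)(F)F)c3)N=N[C@H]1N=N2`. The step shows a reaction energy of -27.6 kcal/mol at B3LYP-D3(BJ)/def2-SVP in the gas phase, in electronic energy, between the minima at the two ends of the path. It also shows a reaction energy of -31.2 kcal/mol at ωB97M-V/def2-TZVP//B3LYP-D3(BJ)/def2-SVP in the gas phase, in electronic energy, between the minima at the two ends of the path.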